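A: Start at the reactant end, with every bond still as drawn. The molecule is `CCC/[CH:5]=[CH:3]\[CH2:7][O:6][CH:1]=[CH2:2]`. O6 is the hinge: on one side it carries the vinyl group C1 and C2, on the other the methylene C7, which leads on to the double bond of C3 and C5. C5 bears the propyl chain.

B: And the product?

A: `CCC[C@H:5]([CH2:2][CH:1]=[O:6])[CH:3]=[CH2:7]`. Reading one against the other, C2-C5 forms and O6-C7 breaks. C1-O6 rises to a double bond, which gives the aldehyde. C7-C3 rises to a double bond, which gives the terminal vinyl group. C2-C1 drops to a single bond and C3-C5 drops to a single bond.

B: So six atoms carry all of it. What shape do they take at the saddle point?

A: In the calculation the reacting atoms form a ring of six atoms, a chair.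

B: Then my questions. Where on the path does the transition state lie? How do the new bond and the breaking bond stand against each other there? How high is the barrier?

A: Two conventions, then we walk. On how the bonds are counted, bond orders are Wiberg bond orders in the IAO basis. On the energies, unless something else is named, an energy here is an electronic energy at B3LYP-D3(BJ)/def2-SVP in the gas phase, and a barrier is counted from the minimum at the reactant end of the path.

B: Begin near the start of the stretch. What separates C2 from C5, and what still holds O6 to C7?

A: 3% into the stretch of the path in which the bonds change, the electronic energy at B3LYP-D3(BJ)/def2-SVP in the gas phase stands at 13.4 kcal/mol above the minimum at the reactant end of the path; C2-C5 is 2.70 Å long (bond order 0.04), O6-C7 is 1.49 Å long (0.87).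

B: Now the location of the saddle point.

A: The computed path says that the transition state comes at 40% of the stretch of the path in which the bonds change. As for its character, judged by how far the bond changes have come, the transition state is central.

B: And the two bonds at that place?

A: There O6-C7 is further along than C2-C5 at the transition state.

B: Is there any pause on the way, any intermediate between the breaking and the making?

A: Along the path the bonds change in one stage.

B: Give me each bond's own midpoint.

A: O6-C7 reaches half of its change at 37% of the stretch of the path in which the bonds change, while C2-C5 reaches half of its change at 55% of that stretch.

B: Then look just beyond the saddle point, between those two marks. What are the two distances there, and where is the energy?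

A: 50% into the stretch of the path in which the bonds change, the electronic energy at B3LYP-D3(BJ)/def2-SVP in the gas phase stands at 25.6 kcal/mol above the minimum at the reactant end of the path; C2-C5 is 2.27 Å long (bond order 0.42), O6-C7 is 2.05 Å long (0.29).

B: That leaves the height of the barrier. What does the path's own level give?

A: The optimised structures yield a barrier in electronic energy above the minimum at the reactant end of the path at B3LYP-D3(BJ)/def2-SVP in the gas phase that comes to 26.8 kcal/mol.

B: And with the second functional on the same geometries?

A: The single-point energies lead to a barrier in electronic energy above the minimum at the reactant end of the path at ωB97M-V/def2-TZVP//B3LYP-D3(BJ)/def2-SVP in the gas phase that comes to 32.2 kcal/mol.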